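Start with the groups, and read them off the reaction as drawn: `O=[c:3]1[o:4][c:5](-c2ccccc2)[n:1][n:6]1-c1cccnc1>>O=[C:3]=[O:4].c1ccc([C:5]#[N+:1][N-:6]c2cccnc2)cc1`. As drawn, from left to right, this step is a loss of carbon dioxide from a 1,3,4-oxadiazol-2(3H)-one to a nitrile imine. What do you see on the left? You see one molecule built around a five-membered ring of C3, O4, C5, N1 and N6. What sits on those atoms? C3 stands between O4 and N6 and carries a carbonyl oxygen outside the ring. C5 carries a phenyl group. N6 carries a pyridyl group, joined through a carbon of that group, and the nitrogen of the pyridyl group is none of the reacting atoms. N1 carries no substituent: its neighbours are C5 and N6. O4 likewise has only its two ring neighbours, C3 and C5. So N1 lies between the carbon with the phenyl group and the nitrogen with the pyridyl group.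

Which bonds go? There are two of them: C5-O4 breaks and N6-C3 breaks. These two cuts open the ring and release C3 and O4, with the carbonyl oxygen still on C3, as one small molecule. The nitrogen-nitrogen link and both aromatic groups stay where they are. What is new on the right? C3-O4 rises to a double bond, so C3 now bears two double bonds to oxygen. The other product is an open chain with a triple bond between C5 and N1, a formal positive charge on N1 and a formal negative charge on N6.

Geometries from B3LYP-D3(BJ)/def2-SVP; on them electronic energies in the gas phase, barriers from the reactant at its lowest located minimum. From B3LYP-D3(BJ)/def2-SVP to ωB97M-V/def2-TZVP this step's barrier goes from 52.5 kcal/mol to 59.2 kcal/mol: by +6.7 kcal/mol. The 54 steps of its class computed alike show +5.6 kcal/mol in the median for that change, eight of ten between +5.1 kcal/mol and +6.7 kcal/mol: this step lies at the upper edge of that span. A next step of this class computed alike: its barrier at B3LYP-D3(BJ)/def2-SVP plus the class's median, give or take 1.1 kcal/mol, is what to expect at ωB97M-V/def2-TZVP: it held in eight of ten or more of these steps. For this step the sum is 58.1 kcal/mol and the barrier at ωB97M-V/def2-TZVP 59.2 kcal/mol: 1.1 kcal/mol apart, within the allowance; with nothing added the two barriers lie 6.7 kcal/mol apart; this step is itself among the 54 steps counted.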